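What happens when `O=[C:4]=[CH:1]Cl` meets `[O:8]=[CH:3]CC1CCCC1`, and how high is the climb to the product?

Let us begin with what the drawings show. In the ketene, C4 carries a doubly bonded oxygen and is doubly bonded to C1, and C1 carries the chlorine and one hydrogen. In the aldehyde, C3 is doubly bonded to O8, and a methylene group links C3 to a cyclopentane ring. The product is `O=[C:4]1[O:8][C@@H:3](CC2CCCC2)[C@@H:1]1Cl`, and it holds a ring of four atoms. Two new bonds close that ring, C1-C3 and C4-O8. C1-C4 drops to a single bond, and so does C3-O8. C1 keeps its chlorine and C3 keeps its side chain.

What would one expect from the drawings alone? The forecaster reasoned that C4 would be strongly electrophilic, and that the chlorine on C1 would make it more so. The oxygen O8 was expected to be the nucleophilic site, so its lone pair should reach toward C4 at the first contact. Negative charge should then build on C1, and C3 should become positive with its alkyl group helping to carry that charge. The forecaster expected C1-C3 to close in the same continuous descent with no distinct intermediate, and it expected that C4-O8 would change before C1-C3. The forecaster concluded that the path would run in one stage. Closing so small a ring should raise the barrier, and the opposite polarity of the two partners should lower it. The forecaster reasoned from these two effects to a figure for the barrier. The forecaster judged that the transition state would sit around the middle of the path, since the ring would still be open there.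

Now we can turn to the calculation. The level is B3LYP-D3(BJ)/def2-SVP in the gas phase and the energies are given in electronic energy, unless something else is named; a barrier is counted from the complex of the two partners. By bond order is meant the Wiberg bond order in the IAO basis.

Where on the path is the highest point? The transition state lies at 33% of the stretch of the path in which the bonds change. At that point the two new contacts deserve a look, and at 33% of the stretch of the path in which the bonds change the electronic energy at B3LYP-D3(BJ)/def2-SVP in the gas phase is 18.4 kcal/mol above the complex of the two partners, with C1-C3 at 2.44 Å (bond order 0.26), C4-O8 at 1.67 Å (0.54). The step has a barrier in electronic energy above the complex of the two partners at B3LYP-D3(BJ)/def2-SVP in the gas phase that comes to 18.4 kcal/mol. Beside it stands a barrier in electronic energy above the complex of the two partners at ωB97M-V/def2-TZVP//B3LYP-D3(BJ)/def2-SVP in the gas phase that comes to 20.6 kcal/mol. On the height, the blind forecast of 26.0 kcal/mol for the barrier in electronic energy above the complex of the two partners at B3LYP-D3(BJ)/def2-SVP in the gas phase was 7.6 kcal/mol too high. For the position of the saddle point, the blind forecast that the transition state would be central does not hold: judged by how far the bond changes have come, the transition state is early.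

Do the two new bonds change together, or one after the other? C4-O8 is half changed at 33% of the stretch of the path in which the bonds change, and C1-C3 is half changed at 47% of that stretch. The blind forecast that C4-O8 would change before C1-C3 along the path has the numbers leaning its way: they put C4-O8 ahead, though not by enough on every measure for a firm call.

The last place to visit is the product end of the path, where the ring is closed. There, at 100% of the stretch of the path in which the bonds change the electronic energy at B3LYP-D3(BJ)/def2-SVP in the gas phase is 17.2 kcal/mol below the complex of the two partners, with C1-C3 at 1.61 Å (bond order 0.93), C4-O8 at 1.38 Å (1.00). How many stages did we pass through on this walk? The blind forecast that the path would run in one stage holds: the path has a single stage.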